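`F[C:2]([CH:5]=[CH2:3])=[CH2:8].O=C/[CH:9]=[CH:4]/C(F)(F)F>>O=C[C@@H:9]1[CH2:8][C:2](F)=[CH:5][CH2:3][C@H:4]1C(F)(F)F`

`F[C:2]([CH:5]=[CH2:3])=[CH2:8].CO/[CH:4]=[CH:9]/C=O>>CO[C@@H:4]1[CH2:3][CH:5]=[C:2](F)[CH2:8][C@H:9]1C=O`

The pair shown is made of two reactions of a single class: from left to right as drawn, a Diels-Alder reaction each time.

One swap separates the two drawings: the trifluoromethyl member has a trifluoromethyl group on C4 where the methoxy member has a methoxy group. In the trifluoromethyl member the group's carbon is the atom attached to C4; in the methoxy member the group's oxygen is. Left-hand side, both members: two separate molecules. One is the diene, with double bonds C2-C8 and C3-C5 joined through the single bond C5-C2, and with fluorine on C2. The other has the double bond C4-C9, with a formyl group on C9 and the varied group on C4. Right-hand side, both members: one molecule, a six-membered ring running C2, C5, C3, C4, C9, C8. The right-hand side has two bonds that the left-hand side lacks: C3-C4 and C8-C9 form. No bond breaks outright. C3-C5, C2-C8 and C4-C9 each drop to a single bond, and C5-C2 rises to a double bond. The varied group sits directly on C4, an atom whose bonds change, on both sides: on the left on a carbon of the double bond C4-C9, on the right on a ring carbon at one end of the new bond C3-C4.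

The structures of reactants and products were optimised once, at B3LYP-D3(BJ)/def2-SVP, and their harmonic frequencies come from that level too; a difference of 1.0 kcal/mol or less is too close to call; above that, the lower reaction energy is the more negative or less positive one; a reaction energy is, for both members, the difference between the separate, relaxed molecules of the two sides, left-hand side subtracted from right-hand side; the level B3LYP-D3(BJ)/def2-SVP and the gas phase are common to the four reaction energies; each free energy is that of ideal gases at 1 atm and 298.15 K; a product that is one molecule has less free motion than the two reactants had, and only the free energy counts that loss of entropy. The reaction energies in electronic energy are -49.3 kcal/mol (the trifluoromethyl member) and -35.8 kcal/mol (the methoxy member): the trifluoromethyl member is lower in reaction energy by 13.5 kcal/mol. In free energy, -29.7 kcal/mol is computed as the reaction energy of the trifluoromethyl member, -18.6 kcal/mol as that of the methoxy member: the trifluoromethyl member is lower in reaction energy by 11.1 kcal/mol. The difference, the methoxy member's reaction energy less the trifluoromethyl member's, is what a formal exchange would cost or give: the methoxy member's reaction forwards together with the trifluoromethyl member's backwards. The shifts from electronic energy to free energy are +19.6 kcal/mol (the trifluoromethyl member) and +17.2 kcal/mol (the methoxy member): the difference goes from +13.5 kcal/mol to +11.1 kcal/mol, a change of 2.4 kcal/mol. In this class, where 3,577 pairs of 3,821 reactions are counted, the median shift of a reaction energy is 18.9 kcal/mol in size, the median change of a difference 0.4 kcal/mol; eight in ten differences change by 0.8 kcal/mol or less; for the 2,301 pairs that can be ranked in electronic energy, the ranking in free energy is the same in 2,071, reversed in none and too close to call in 230; this pair is part of that count. If the pair is a new one of this class, take the difference in free energy to be its value in electronic energy: within 0.8 kcal/mol of that value eight times out of ten; the lower member stays the lower in 2,071 of 2,301 pairs that can be ranked; the 0.4 kcal/mol of a difference compares with 18.9 kcal/mol for a reaction energy on its own: at least double; the counts compare one setting with the other and give no verdict on the harmonic treatment. The rule, applied to this pair, misses by 2.4 kcal/mol, outside the 0.8 kcal/mol allowed; and the trifluoromethyl member keeps the lower reaction energy from electronic energy to free energy.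

How often such an estimate holds was counted on some computed cases of the class; for further cases it may hold less often.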